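Let us start with what the two paths have in common, and that is everything on the left of the arrow. You take the azide `Fc1c(F)c(F)c([N:8]=[N+:4]=[N-:1])c(F)c1F` and the unsaturated lactone `O=C1OC[CH:5]=[CH:2]1`. Look at the azide: N8 carries the ring with five fluorines, N4 stands in the middle of the chain, and N1 is its open end. Now look at the lactone, a five-membered ring. C5-C2 is its double bond, C2 is joined to the carbonyl carbon, and C5 is joined to the methylene group.

What must happen on either path? Both ends of the azide chain, N8 and N1, bond to the two carbons of that double bond. Two bonds form, C5-C2 drops to a single bond, and N8-N4 drops to a single bond as well. You end up with a new five-membered ring of N8, N4, N1, C2 and C5, fused to the lactone.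

So where is the fork? It lies in which nitrogen meets which carbon. Path 2 is drawn here: `Fc1c(F)c(F)c([N:8]=[N+:4]=[N-:1])c(F)c1F.O=C1OC[CH:5]=[CH:2]1>>O=C1OC[C@H:5]2[N:8](c3c(F)c(F)c(F)c(F)c3F)[N:4]=[N:1][C@@H:2]12`. It makes N8-C5 and N1-C2, and its product is `O=C1OC[C@@H:5]2[C@H:2]1[N:1]=[N:4][N:8]2c1c(F)c(F)c(F)c(F)c1F`. Path 1 makes N8-C2 and N1-C5, and its product is `O=C1OC[C@@H:5]2[N:1]=[N:4][N:8](c3c(F)c(F)c(F)c(F)c3F)[C@H:2]12`. You can tell the two apart at a glance: on path 1, the nitrogen with the fluorinated ring sits on the carbon joined to the carbonyl carbon, and on path 2, N1 sits there.

Now put the open questions to the class. How far has each new bond come at the transition state? How high is each barrier? And in what do the two transition states differ?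

Take path 2 up to its transition state, where the reacting atoms form a ring of five atoms. A note on terms: the charges are IAO charges and the bond orders are of Wiberg's kind, in the IAO basis, at B3LYP-D3(BJ)/def2-SVP. How far have the new bonds come? N8-C5 has made 38% of its change in bond order at the transition state of path 2, and N1-C2 has made 38% of its change in bond order.

Now path 1, with its own ring of five atoms at the transition state. Ask the same question here. N8-C2 has made 34% of its change in bond order at the transition state of path 1, and N1-C5 has made 43% of its change in bond order.

You need heights next. The setting, unless another is named: electronic energy, ωB97M-V/def2-TZVP//B3LYP-D3(BJ)/def2-SVP, the gas phase, with a barrier measured from the separated molecules. How high does each path go? Going from path 2 to path 1 lowers the barrier in electronic energy above the separated molecules at ωB97M-V/def2-TZVP//B3LYP-D3(BJ)/def2-SVP in the gas phase by 1.3 kcal/mol, from 18.2 kcal/mol to 16.9 kcal/mol. Path 1 is favoured over path 2, of the paths computed. And with the energy taken at the level used for the geometries? The barrier in electronic energy above the separated molecules at B3LYP-D3(BJ)/def2-SVP in the gas phase on path 1, 10.3 kcal/mol, is lower than that on path 2, 12.6 kcal/mol. What about the products of the two paths? The reaction energy in electronic energy between the separate, relaxed molecules of the two sides at ωB97M-V/def2-TZVP//B3LYP-D3(BJ)/def2-SVP in the gas phase on path 1, -26.4 kcal/mol, is lower than that on path 2, -23.6 kcal/mol.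

Now go through the transition states one question at a time. Where do they stand along the path? The transition state is early in both paths. Is one new bond out in front on path 2? At the transition state of path 2, N8-C5 and N1-C2 are about equally far along.

Where does the charge sit? Start with the two carbons. The calculation has C5 with a charge of -0.09 e at the transition state of path 2 and C2 with a charge of -0.22 e. Path 1 comes with C5 with a charge of -0.14 e at the transition state of path 1 and C2 with a charge of -0.18 e.

Then turn to the azide, and begin with the nitrogen that carries the fluorinated ring. The charge on N8 at the transition state of path 2, -0.17 e, and that at the transition state of path 1, -0.16 e, are about the same. Move along the chain to its open end, N1. The charge on N1 at the transition state of path 1, -0.14 e, is more negative than that at the transition state of path 2, -0.10 e. Does the barrier go along with the charge on N1 at the transition state?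

In this pair the lower barrier in electronic energy above the separated molecules at ωB97M-V/def2-TZVP//B3LYP-D3(BJ)/def2-SVP in the gas phase goes with the more negative charge on N1 at the transition state.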